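`c1ccc(/[CH:3]=[CH:6]/[CH2:2][O:8][C:7]#[N:4])nc1`

The ring in which the bonds change has six atoms: N4, C7, O8, C2, C6 and C3, with N4 and C3 as the two ends that are unbonded in the reactant. All six belong to one molecule, the reactant `c1ccc(/[CH:3]=[CH:6]/[CH2:2][O:8][C:7]#[N:4])nc1`. Along its chain, C3 is a carbon carrying one hydrogen and a pyridine ring, and it is joined by a double bond to C6, a second carbon with one hydrogen. The pyridine ring and C2 stand trans across that double bond. C6 is joined to C2, a methylene carbon, and C2 is bonded to O8. O8 in turn is bonded to C7, the carbon of a cyano group whose nitrogen is N4. The pyridine ring is attached through the carbon next to its ring nitrogen, so that nitrogen stands two bonds away from C3.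

The reaction is `c1ccc(/[CH:3]=[CH:6]/[CH2:2][O:8][C:7]#[N:4])nc1>>c1ccc([C@H:3]([N:4]=[C:7]=[O:8])[CH:6]=[CH2:2])nc1`. In this one step, the new bond N4-C3 forms at the end of the chain that carries the pyridine ring, and O8-C2 breaks at the other end of the chain. The other four bonds of the ring change their order in the same step: C7-O8 rises to a double bond, C2-C6 rises to a double bond, N4-C7 drops to a double bond, and C6-C3 drops to a single bond.

The product is `c1ccc([C@H:3]([N:4]=[C:7]=[O:8])[CH:6]=[CH2:2])nc1`, an isomer of the reactant. C3 now bears four different groups: its hydrogen, the pyridine ring, which stays on this carbon, an isocyanate group attached through N4, and a vinyl group made of C6 and C2. C2 is the terminal methylene carbon of that vinyl group. O8 is the terminal oxygen of the isocyanate group, with C7 as its central carbon. The atoms of the pyridine ring lie outside the ring of six.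

46 reactions that we have computed ourselves make up a card of this reaction's class: each, as drawn, a [3,3]-sigmatropic rearrangement of an allylic cyanate or thiocyanate to an isocyanate or isothiocyanate, each with a path that joins its two ends; all of them vary in the (E) group on the end carbon of the allyl part of the cyanate. Energies are electronic energies at ωB97M-V/def2-TZVP//B3LYP-D3(BJ)/def2-SVP in the gas phase; a barrier counts from the minimum at the reactant end of the path. From 13.1 kcal/mol to 19.0 kcal/mol run the middle eight tenths of the card's barriers; the median of all is 18.0 kcal/mol. How far such an estimate carries, the members show: left out in turn and given the median of the others, they are missed by 1.6 kcal/mol on the mean; for 76% of them the estimate lies within two kcal/mol. For this reaction the estimate, the median of the other members, is 18.0 kcal/mol. The barrier from the calculation itself is 18.5 kcal/mol. This barrier lies inside the span in which eight of ten of the card's barriers lie. The estimate came out 0.5 kcal/mol too low, a miss smaller than the card's mean error of 1.6 kcal/mol. At the saddle point, for N4-C3 eight of ten of the card's reactions have 2.42 Å to 2.59 Å, the card estimates 2.49 Å, and the calculation gives 2.49 Å; for O8-C2 eight of ten of the card's reactions have 2.03 Å to 2.10 Å, the card estimates 2.06 Å, and the calculation gives 2.08 Å. By how far its bonds have changed, this is an early transition state.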